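In `C[N+:7](=[CH2:2])[N-:4]C(=O)C(F)(F)F.N#CC[C:5]#[CH:6]>>C[N:7]1[CH2:2][C:5](CC#N)=[CH:6][N:4]1C(=O)C(F)(F)F`, C2 is a methylene end double-bonded to N7, which also carries a methyl group and a formal positive charge. N4 is joined to N7, carries the formal negative charge and bears a trifluoroacetyl group. On the other molecule, C6 is the terminal alkyne carbon with its hydrogen, and C5 carries the cyanomethyl group.

The step drawn here, read from left to right, is a 1,3-dipolar cycloaddition of an azomethine imine to an alkyne. Partner A is `[CH2:2]=[N+:7](C)[N-:4]C(=O)C(F)(F)F`, which bears C2, N4 and N7, and partner B is `[CH:6]#[C:5]CC#N`, which bears C5 and C6. Two bonds form, C2-C5 and N4-C6. C2-N7 drops to a single bond, and the C5-C6 triple bond drops to a double bond. The product holds a five-membered ring.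

The forecaster reasoned that the methylene on the positive nitrogen would be the more reactive end of partner A. It thought that the trifluoroacetyl group would weaken N4 as a reacting end. The forecaster expected C2-C5 to be ahead of N4-C6 in bond order at the transition state, and it expected N4-C6 to be the longer of the two there. The forecaster reasoned that acylation would stabilise partner A and that the alkyne would pay a distortion cost on bending. Both points would feed into its barrier estimate.

Now to the saddle point. The calculation locates one with a single imaginary frequency of 352i cm-1, and the path runs in one stage. The optimised structure has C2-C5 at 2.23 Å and N4-C6 at 2.26 Å at the transition state. The forecast of 2.22 Å for C2-C5 was 0.01 Å too short, which counts as a hit. As for the nitrogen end, the forecast of 2.42 Å for N4-C6 was 0.16 Å too long. The closed ring has C2-C5 measuring 1.51 Å at the product end of the path and N4-C6 measuring 1.41 Å.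

How far have the bonds come? Charges are IAO charges and bond orders are Wiberg bond orders in the IAO basis, at B3LYP-D3(BJ)/def2-SVP. The bond order of C2-C5 at the transition state, 0.31, and that of N4-C6, 0.26, are about the same. C2-C5 has covered 30% of the way to its product bond order at the transition state, and N4-C6 has covered 24% of the way to its product bond order. On average the two forming bonds stand at 27% of their change in bond order, and the saddle point is early. The bonds drawn double and triple stand at a C2-N7 bond order of 1.44 at the transition state and a C5-C6 bond order of 2.52. The blind forecast that C2-C5 would be further along than N4-C6 at the transition state has the numbers leaning in its favour: they put C2-C5 ahead, though not by enough on every measure for a firm call.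

Which partner gives electrons? Partner A has given up 0.03 e of charge at the transition state, and partner B has taken up 0.03 e of charge at the transition state.

Now the energies. The level is ωB97M-V/def2-TZVP//B3LYP-D3(BJ)/def2-SVP in the gas phase, the energies are given in electronic energy and a barrier is counted from the separated molecules, unless something else is named. What does bending each partner into shape cost? The electronic distortion energy of partner B at B3LYP-D3(BJ)/def2-SVP in the gas phase, 9.9 kcal/mol, is smaller than that of partner A, 13.3 kcal/mol. Against that stands an electronic interaction energy of -17.9 kcal/mol between the two distorted partners at the transition state at B3LYP-D3(BJ)/def2-SVP in the gas phase. In the calculation the climb comes out as a barrier of 11.5 kcal/mol in electronic energy above the separated molecules at ωB97M-V/def2-TZVP//B3LYP-D3(BJ)/def2-SVP in the gas phase. The blind forecast of 13.0 kcal/mol for the barrier in electronic energy above the separated molecules at ωB97M-V/def2-TZVP//B3LYP-D3(BJ)/def2-SVP in the gas phase was 1.5 kcal/mol too high, which counts as a hit. The step ends with a -60.2 kcal/mol reaction energy in electronic energy between the separate, relaxed molecules of the two sides at ωB97M-V/def2-TZVP//B3LYP-D3(BJ)/def2-SVP in the gas phase.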